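What does "the barrier" of the following step amount to, and how does its value change with the kind of energy, the level of theory and the medium? The reaction as drawn is `CCC[CH2:5][OH:7].Clc1ccccc1[CH:4]=[O:8]>>CCC[CH:5]=[O:7].Clc1ccccc1[CH2:4][OH:8]`. C5 carries a propyl chain, the hydroxyl oxygen O7 with its hydrogen H7, and the hydrogen H5. C4 is an aldehyde carbon, double-bonded to O8 and attached to a benzene ring with a chlorine in the ortho position. Two bonds form, H5-C4 and H7-O8, and two break, H5-C5 and O7-H7. C5-O7 rises to a double bond, and C4-O8 drops to a single bond. The step drawn here, read from left to right, is an uncatalysed transfer of two hydrogens from an alcohol to a carbonyl group.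

The forecaster reasoned that neither partner had a metal, an acid or a base to activate it. It expected both hydrogens to cross in one transition state, with two bonds to hydrogen partly broken and two partly formed. It judged the help from the aryl ring and the ortho chlorine to be minor. The forecaster argued that the aromatic aldehyde would give up its conjugation with the ring. It reasoned that the products should lie above the starting pair. It thought the ortho chlorine would lessen that penalty.

Turning to numbers, the level is ωB97M-V/def2-TZVP//B3LYP-D3(BJ)/def2-SVP in the gas phase, the energies are given in electronic energy and a barrier is counted from the separated molecules, unless something else is named. The calculation finds a barrier that comes to 24.7 kcal/mol in electronic energy above the separated molecules at ωB97M-V/def2-TZVP//B3LYP-D3(BJ)/def2-SVP in the gas phase. The blind forecast of 36.0 kcal/mol for the barrier in electronic energy above the separated molecules at ωB97M-V/def2-TZVP//B3LYP-D3(BJ)/def2-SVP in the gas phase came out 11.3 kcal/mol too high.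

The kinds of energy come next, beginning with the vibrational zero point. The same saddle point has a barrier that comes to 21.6 kcal/mol in electronic energy with zero-point energy above the separated molecules at ωB97M-V/def2-TZVP//B3LYP-D3(BJ)/def2-SVP in the gas phase. Enthalpy then yields a barrier that comes to 20.9 kcal/mol in enthalpy above the separated molecules at ωB97M-V/def2-TZVP//B3LYP-D3(BJ)/def2-SVP in the gas phase. The harmonic route to free energy brings a barrier that comes to 34.4 kcal/mol in free energy (harmonic, 1 atm) above the separated molecules at ωB97M-V/def2-TZVP//B3LYP-D3(BJ)/def2-SVP in the gas phase. The treatment of low modes after Grimme places each vibration's entropy between that of a harmonic oscillator and that of a free rotor, closer to the rotor the softer the vibration, and it leaves zero-point energy and enthalpy harmonic. That treatment arrives at a barrier that comes to 35.8 kcal/mol in free energy (low modes after Grimme, 1 atm) above the separated molecules at ωB97M-V/def2-TZVP//B3LYP-D3(BJ)/def2-SVP in the gas phase. Under the other standard state, the harmonic route shows a barrier that comes to 32.6 kcal/mol in free energy (harmonic, 1 M) above the separated molecules at ωB97M-V/def2-TZVP//B3LYP-D3(BJ)/def2-SVP in the gas phase. The Grimme route in that state shows a barrier that comes to 33.9 kcal/mol in free energy (low modes after Grimme, 1 M) above the separated molecules at ωB97M-V/def2-TZVP//B3LYP-D3(BJ)/def2-SVP in the gas phase.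

The level of theory is the next variable. One set of structures, the saddle point and the minima on both sides as optimised at B3LYP-D3(BJ)/def2-SVP, gives a barrier in electronic energy above the separated molecules in the gas phase of 16.5 kcal/mol at B3LYP-D3(BJ)/def2-SVP, 20.2 kcal/mol at B3LYP-D3(BJ)/6-31G(d), 23.5 kcal/mol at M06-2X/6-311+G(d,p) and 24.7 kcal/mol at ωB97M-V/def2-TZVP. Against the geometry's own level, in electronic energy in the gas phase, the change from B3LYP-D3(BJ)/def2-SVP to B3LYP-D3(BJ)/6-31G(d)//B3LYP-D3(BJ)/def2-SVP raises the barrier, counted from the separated molecules, by 3.7 kcal/mol. Likewise, in electronic energy in the gas phase, the change from B3LYP-D3(BJ)/def2-SVP to M06-2X/6-311+G(d,p)//B3LYP-D3(BJ)/def2-SVP raises the barrier, counted from the separated molecules, by 7.0 kcal/mol.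

Continuum solvent comes last. For the first solvent, going from the gas phase to a conductor-like polarizable continuum model of acetonitrile at B3LYP-D3(BJ)/def2-SVP, in electronic energy, raises the barrier, counted from the separated molecules, by 2.2 kcal/mol, and going from the gas phase to the SMD (solvation model based on density) continuum model of acetonitrile at B3LYP-D3(BJ)/def2-SVP, in electronic energy, raises the barrier, counted from the separated molecules, by 1.6 kcal/mol. For the second solvent, going from the gas phase to a conductor-like polarizable continuum model of toluene at B3LYP-D3(BJ)/def2-SVP, in electronic energy, raises the barrier, counted from the separated molecules, by 1.3 kcal/mol, and going from the gas phase to the SMD (solvation model based on density) continuum model of toluene at B3LYP-D3(BJ)/def2-SVP, in electronic energy, raises the barrier, counted from the separated molecules, by 1.3 kcal/mol.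

The step ends in a reaction energy of -3.5 kcal/mol in electronic energy between the minima at the two ends of the path at ωB97M-V/def2-TZVP//B3LYP-D3(BJ)/def2-SVP in the gas phase. The path also shows a reaction energy of -2.9 kcal/mol in electronic energy between the minima at the two ends of the path at B3LYP-D3(BJ)/def2-SVP in the gas phase. The step also has a reaction energy of -0.4 kcal/mol in electronic energy between the separate, relaxed molecules of the two sides at ωB97M-V/def2-TZVP//B3LYP-D3(BJ)/def2-SVP in the gas phase. The blind forecast of 3.5 kcal/mol for the reaction energy in electronic energy between the separate, relaxed molecules of the two sides at ωB97M-V/def2-TZVP//B3LYP-D3(BJ)/def2-SVP in the gas phase came out 3.9 kcal/mol too high.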